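`N#C[C:8]([CH:2]=[CH2:1])=[CH2:7].C[C:3](C1CC1)=[S:9]>>C[C@@:3]1(C2CC2)[CH2:7][C:8](C#N)=[CH:2][CH2:1][S:9]1`

`N#C[C:8]([CH:2]=[CH2:1])=[CH2:7].C[C:3](c1ccccc1)=[S:9]>>C[C@:3]1(c2ccccc2)[CH2:7][C:8](C#N)=[CH:2][CH2:1][S:9]1`

Read from left to right, both reactions drawn here are of one class: each is a hetero-Diels-Alder reaction of a diene with a thiocarbonyl compound.

The two structures differ at one place: the group on C3 of the thiocarbonyl compound is a cyclopropyl ring in the cyclopropyl member and a phenyl ring in the phenyl member. That group is bonded directly to C3, an atom that acquires a new bond in the reaction. C3 also carries a methyl group and is double-bonded to the sulfur atom S9. The diene is one molecule in both members: a chain of four carbons, C7, C8, C2 and C1, with double bonds C7-C8 and C2-C1 and a cyano group on C8. In the cyclopropyl member and the phenyl member alike, two bonds form: C7-C3 joins the methylene end C7 to the thiocarbonyl carbon, and C1-S9 joins the methylene end C1 to sulfur. No link between two atoms is lost outright. C3-S9, C7-C8 and C2-C1 each drop to a single bond, and C8-C2 rises to a double bond. Each product is a ring of six atoms, S9, C3, C7, C8, C2 and C1, holding one sulfur and five carbons. Its ring double bond lies between C8 and C2, the cyano group remains on C8, and C3 bears the methyl group and the cyclopropyl or phenyl group.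

At 1.0 kcal/mol or less a gap counts as too close to call; the barriers are given in electronic energy, all of them at B3LYP-D3(BJ)/def2-SVP; the geometries come from the gas phase for both media; a barrier means, for both members, the height above the separated molecules. In the gas phase the barrier is 7.5 kcal/mol for the cyclopropyl member and 6.2 kcal/mol for the phenyl member; the gap is 1.3 kcal/mol, and the lower barrier is the phenyl member's. In a conductor-like polarizable continuum model of acetonitrile the calculation gives 8.7 kcal/mol for the cyclopropyl member and 6.5 kcal/mol for the phenyl member, a gap of 2.2 kcal/mol with the phenyl member as the lower. With the change of medium the cyclopropyl member's barrier moves by +1.2 kcal/mol and the phenyl member's by +0.3 kcal/mol; the gap, the phenyl member's barrier less the cyclopropyl member's, goes from -1.3 kcal/mol to -2.2 kcal/mol: a move of 0.9 kcal/mol. Among 80 counted pairs that 107 reactions of the class form, the same change of medium moves a barrier by 0.8 kcal/mol in the median and a pair's gap by 0.4 kcal/mol, sizes without sign; eight of ten gaps move by 0.7 kcal/mol or less; of the 57 pairs with a called gap in the gas phase the order is the same in the conductor-like model of acetonitrile for 55, the other way round for none and too close to call for 2; this pair is one of those counted. When a further pair of the class is taken up, carry the gap over from the gas phase to the conductor-like model of acetonitrile unchanged and allow 0.7 kcal/mol, which covers eight cases of ten; the barriers themselves move at least twice as far: 0.8 kcal/mol in the median against 0.4 kcal/mol; how true the continuum model is lies outside these numbers. Worked on this pair: a move of 0.9 kcal/mol, beyond the allowance of 0.7 kcal/mol; the order of the two holds, with the phenyl member the lower in the gas phase as in the conductor-like model of acetonitrile.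

How often such an estimate holds was counted on some computed cases of the class; for further cases it may hold less often.

B3LYP-D3(BJ)/def2-SVP puts the gas-phase barriers too low: on the same geometries ωB97M-V/def2-TZVP gives 14.6 kcal/mol for the cyclopropyl member and 12.9 kcal/mol for the phenyl member.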